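I start with the drawing: `CC(C)[C:5]#[N+:7][O-:6].COC[C:9](C)=[S:8]>>COC[C@@:9]1(C)[O:6][N:7]=[C:5](C(C)C)[S:8]1`. C5 carries an isopropyl group and is triple-bonded to N7, and N7 carries O6. C9 carries a methyl group and a methoxymethyl group, and S8 is double-bonded to it. Partner A is `CC(C)[C:5]#[N+:7][O-:6]`, which bears C5, O6 and N7, and partner B is `COC[C:9](C)=[S:8]`, which bears S8 and C9.

The step drawn here, read from left to right, is a 1,3-dipolar cycloaddition of a nitrile oxide to a thiocarbonyl group.

Now the bonds. C5-S8 and O6-C9 must form. I trace the product ring: C5, N7, O6, C9, S8, so five atoms close up. S8-C9 drops to a single bond, and C5-N7 is drawn double in the product. That leaves me with questions. How long are the new bonds at the saddle point? Which of them has come further? Which partner gives electrons? What does the bending cost? How high is the climb?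

I take the lengths now. The optimised structure has 2.49 Å for C5-S8 and 2.28 Å for O6-C9 at the transition state. In the ring I find a C5-S8 distance of 1.78 Å at the product end of the path and an O6-C9 distance of 1.44 Å.

Next I need bond orders. Here the bond orders are of Wiberg's kind, in the IAO basis and the charges are IAO charges, at B3LYP-D3(BJ)/def2-SVP. I find C5-S8 with a bond order of 0.25 at the transition state and O6-C9 with a bond order of 0.22. The two forming bonds have made 24% of their change in bond order on average. C5-S8 and O6-C9 are about equally far along at the transition state. I place the point on the path: this is an early transition state. I note the profile too: the path runs in one stage.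

Electrons next. Partner A has given up 0.07 e of charge at the transition state, and partner B has taken up 0.07 e of charge at the transition state.

Now I turn to energies. Here energies are given in free energy (harmonic, 1 atm) at ωB97M-V/def2-TZVP//B3LYP-D3(BJ)/def2-SVP in the gas phase and a barrier is counted from the complex of the two partners, unless something else is named. I begin with the bending. The electronic distortion energy of partner A at B3LYP-D3(BJ)/def2-SVP in the gas phase, 12.1 kcal/mol, is larger than that of partner B, 3.8 kcal/mol. Against that cost stands an electronic interaction energy of -18.1 kcal/mol between the two distorted partners at the transition state at B3LYP-D3(BJ)/def2-SVP in the gas phase.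

I settle the climb. The calculation gives an 11.0 kcal/mol barrier at ωB97M-V/def2-TZVP//B3LYP-D3(BJ)/def2-SVP in the gas phase, in free energy (harmonic, 1 atm), above the complex of the two partners.

Where does the step end? I finish with a -34.3 kcal/mol reaction energy at ωB97M-V/def2-TZVP//B3LYP-D3(BJ)/def2-SVP in the gas phase, in free energy (harmonic, 1 atm), between the minima at the two ends of the path.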